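`O=c1o[cH:3][cH:6][cH:9][cH:1]1.CN(C)C(=O)[CH:2]=[CH2:4]`

Which bonds have to be made and which broken among C1-C2, C3-C4, C2-C4, C1-C9, C6-C3 and C9-C6 in `O=c1o[cH:3][cH:6][cH:9][cH:1]1.CN(C)C(=O)[CH:2]=[CH2:4]>>CN(C)C(=O)[C@H:2]1[C@@H:1]2C(=O)O[C@@H:3]([CH:6]=[CH:9]2)[CH2:4]1`? As drawn, from left to right, this step is a Diels-Alder reaction of a 2-pyrone with an alkene.

C1-C2 and C3-C4 are new on the product side, so two bonds form, and no pair of atoms is parted. C2-C4 drops to a single bond, C1-C9 drops to a single bond, C6-C3 drops to a single bond, and C9-C6 rises to a double bond.

What does each molecule bring to these bonds? The pyrone is a six-membered ring of five carbons and one oxygen. C1 carries one hydrogen and stands next to the ring's carbonyl carbon; C3 carries one hydrogen and stands next to the ring oxygen. In the alkene, C2 carries one hydrogen and the dimethylamide group, and C4 is a methylene end.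

What stands on the product side? It is one bridged bicyclic molecule. C1, C2, C4, C3, C6 and C9 make a six-membered carbocycle, and the carbonyl carbon and ring oxygen of the former pyrone form a bridge between C1 and C3. The drawing gives C1, C2 and C3 each a defined configuration.

A reaction energy is the difference between the separate, relaxed molecules of the two sides; the geometries come from B3LYP-D3(BJ)/def2-SVP and stay the same at both levels; all energies are electronic energies in the gas phase. The reaction energy of this step is -17.7 kcal/mol at B3LYP/def2-SVP, -27.5 kcal/mol at B3LYP-D3(BJ)/def2-SVP: the reaction energy shifts by -9.8 kcal/mol. Within the class, over 317 counted steps, the shift has a median of -10.4 kcal/mol, eight of ten from -12.2 kcal/mol to -8.8 kcal/mol; this step is among those counted and lies inside that span. For a further step of this class, the reaction energy at B3LYP-D3(BJ)/def2-SVP is estimated as the one at B3LYP/def2-SVP less 10.4 kcal/mol, give or take 1.8 kcal/mol (how far that span reaches from its median); what the margin covers is the shift's spread among the counted steps, not the error of either level. For this step the rule yields -17.7 kcal/mol less 10.4 kcal/mol, that is -28.1 kcal/mol; the calculation at B3LYP-D3(BJ)/def2-SVP has -27.5 kcal/mol, 0.6 kcal/mol away, inside the margin.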